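`O=[C:2]=[CH:8]C(F)(F)F.COC(=O)OC[CH:7]=[O:6]`

Two new bonds have to be made in this step: C8-C7 forms and C2-O6 forms. No bond breaks outright, but two others give up their double-bond status: C8-C2 drops to a single bond and C7-O6 drops to a single bond. The partners are the ketene `O=[C:2]=[CH:8]C(F)(F)F` and the aldehyde `COC(=O)OC[CH:7]=[O:6]`. In the ketene, C2 sits between its own oxygen and C8, and C8 carries a hydrogen and the trifluoromethyl group. In the aldehyde, C7 carries a hydrogen, is double-bonded to O6, and is attached to a methylene that leads through an oxygen to the methyl carbonate group.

The product `COC(=O)OC[C@H:7]1[O:6][C:2](=O)[C@H:8]1C(F)(F)F` holds a four-membered ring. Its ring atoms are C7, C8, C2 and O6, in that sequence around the ring. C2 ends up bonded to two oxygens, its carbonyl oxygen and O6. C7 and C8 are drawn as stereocentres, and they keep the side chain and the trifluoromethyl group respectively. Neither the methyl carbonate group nor the trifluoromethyl group takes part in the bond changes as drawn.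

A chemist planning this ring closure has a few plain questions. How high is the barrier? Where on the path does the transition state lie? Is there a stop on the way, or does one stretch of path carry the partners through to the ring? At what point of that stretch is each new bond half changed?

Two conventions apply to everything that comes next. Energies are given in electronic energy at B3LYP-D3(BJ)/def2-SVP in the gas phase, unless something else is named, and a barrier is counted from the complex of the two partners, and by bond order is meant the Wiberg bond order in the IAO basis.

Now we walk the path from the reactant end, and the place to stop is the top of the climb. What to look at there is the pair of atoms in each new bond, along with the energy. At 36% of the stretch of the path in which the bonds change the electronic energy at B3LYP-D3(BJ)/def2-SVP in the gas phase is 29.6 kcal/mol above the complex of the two partners, with C8-C7 at 2.22 Å (bond order 0.34), C2-O6 at 1.79 Å (0.43).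

That summit is the price of the step, and the path carries a barrier in electronic energy above the complex of the two partners at B3LYP-D3(BJ)/def2-SVP in the gas phase that comes to 29.6 kcal/mol. Right beside it stands a barrier in electronic energy above the complex of the two partners at ωB97M-V/def2-TZVP//B3LYP-D3(BJ)/def2-SVP in the gas phase that comes to 31.5 kcal/mol.

Where does that summit sit on the path? The transition state lies at 36% of the stretch of the path in which the bonds change, and judged by how far the bond changes have come, the transition state is early.

Is there a stop on the way through? The path has a single stage.

Next come the two new bonds, taken one at a time. C8-C7 is half changed at 44% of the stretch of the path in which the bonds change. C2-O6 is half changed at 41% of that stretch.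

The remaining place to look is the product end of the stretch, with the same two bonds and the energy in view once more. At 98% of the stretch of the path in which the bonds change the electronic energy at B3LYP-D3(BJ)/def2-SVP in the gas phase is 1.8 kcal/mol below the complex of the two partners, with C8-C7 at 1.61 Å (bond order 0.94), C2-O6 at 1.39 Å (0.98).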